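`CC[C:1]1=[CH:7][C:3](=O)[C@H:5]1[Si](C)(C)C>>CC/[C:1]([CH:7]=[C:3]=O)=[CH:5]/[Si](C)(C)C`

`COC[C:1]1=[CH:7][C:3](=O)[C@H:5]1[Si](C)(C)C>>COC/[C:1]([CH:7]=[C:3]=O)=[CH:5]/[Si](C)(C)C`

One class holds both reactions shown: taken from left to right as drawn, either one is an electrocyclic ring opening of a cyclobutenone to a vinylketene.

Same in both: the four carbons C1, C7, C3 and C5, the oxygen on C3, and the trimethylsilyl group on C5. Left-hand side of each member: a cyclobutenone, a four-membered ring of those four carbons, with a double bond between C1 and C7. C5 sits in the ring between C3 and C1 and carries one hydrogen besides the silyl group. Right-hand side of each member: an open-chain vinylketene. Bond changes, told once for both members: C3-C5 breaks, and the ring is gone. C1-C5 rises to a double bond, C3-C7 rises to a double bond, and C7-C1 drops to a single bond. On the right-hand side C3 carries two double bonds, one to C7 and one to oxygen. The one changed group: the ethyl member has an ethyl group on C1, the methoxymethyl member a methoxymethyl group on C1. On both sides of each reaction, that group stands directly on C1, an atom whose bonds change. Each group is attached through a methylene carbon. In the methoxymethyl member, an oxygen is bonded to that methylene carbon, in the place of the ethyl member's terminal methyl carbon, and carries a methyl group of its own.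

A reaction energy is, for both members, the difference between the reactant and the product, each at its lowest located minimum, left-hand side subtracted from right-hand side; neither the level nor the medium changes: each number is a reaction energy at B3LYP-D3(BJ)/def2-SVP in the gas phase; reactants and products keep the structures optimised at B3LYP-D3(BJ)/def2-SVP, where their harmonic frequencies are computed as well; which member has the lower, that is the more negative, reaction energy is said only for differences above 1.0 kcal/mol; zero-point correction means adding, for each molecule, the energy that its harmonic vibrations keep at absolute zero.

The ethyl member's reaction energy in electronic energy amounts to 0.2 kcal/mol, the methoxymethyl member's to -3.9 kcal/mol, so that the methoxymethyl member lies 4.1 kcal/mol lower.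

For the reaction energy in the zero-point-corrected energy the calculation returns -0.5 kcal/mol for the ethyl member and -4.9 kcal/mol for the methoxymethyl member; the difference comes to 4.4 kcal/mol, and the lower value belongs to the methoxymethyl member.

The difference, the methoxymethyl member's reaction energy less the ethyl member's, is itself a reaction energy: that of a formal exchange, the methoxymethyl member's reaction run forwards and the ethyl member's run backwards.

Between electronic energy and the zero-point-corrected energy the shifts in reaction energy are -0.7 kcal/mol for the ethyl member, -1.0 kcal/mol for the methoxymethyl member; that takes the difference from -4.1 kcal/mol to -4.4 kcal/mol: a change of 0.3 kcal/mol.

From 256 reactions of this class 275 pairs were formed and counted: a reaction energy shifts by 1.1 kcal/mol in the median, a difference by 0.2 kcal/mol (sizes only); eight in ten differences change by 0.4 kcal/mol at most; ranking is possible in electronic energy for 198 pairs: in the zero-point-corrected energy the ranking comes out the same in 193, opposite in none, too close to call in 5; this pair is part of that count.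

If the pair is a new one of this class, estimate the difference in the zero-point-corrected energy by the one in electronic energy; eight times out of ten the two lie within 0.4 kcal/mol; in 193 of the 198 ranked pairs the lower member stays the same; the 0.2 kcal/mol of a difference compares with 1.1 kcal/mol for a reaction energy on its own: at least double; the counts compare one setting with the other and give no verdict on the harmonic treatment.

For this pair the rule is off by 0.3 kcal/mol, a miss within the 0.4 kcal/mol that covers eight pairs in ten; the methoxymethyl member stays the lower member, in electronic energy and in the zero-point-corrected energy.

How often such an estimate holds was counted on some computed cases of the class; for further cases it may hold less often.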